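Start with the groups on the reacting atoms in `C/[C:5](c1cccc([N+](=O)[O-])c1)=[S+:7]\[O-:9].FC(F)(F)[C:2]#[C:4]C(F)(F)F>>C[C@@:5]1(c2cccc([N+](=O)[O-])c2)[S:7][O:9][C:4](C(F)(F)F)=[C:2]1C(F)(F)F`. C5 carries a methyl group and a nitrophenyl ring, and it is double-bonded to S7, which holds O9. C2 and C4 are the two ends of a triple bond, and each bears a trifluoromethyl group. The step drawn here, read from left to right, is a 1,3-dipolar cycloaddition of a sulfine (a thiocarbonyl oxide) to an alkyne. What must change? Two bonds form, C5-C2 and O9-C4. C5-S7 is a double bond on the left and a single bond on the right, and C2-C4 is a triple bond on the left and a double bond on the right. The drawn product holds a ring of five atoms.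

What would you expect from these structures? The forecaster reasoned that the two trifluoromethyl groups would pull electron density out of the triple bond. That should make the alkyne a good partner for the sulfine. It expected the nitro group to have a small, remote effect. A little conjugation between the ring and the carbon-sulfur double bond should be lost as C5 pyramidalizes. The forecaster assumed that the quaternary carbon built at C5 would raise the barrier somewhat. For the whole step, the forecaster reasoned that the two new sigma bonds would release energy. It expected the weak sulfur-oxygen single bond and the tetrasubstituted alkene to erode part of that gain. The step should still run downhill.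

How high is the barrier, then? You need a convention before any number: unless something else is named, an energy here is an electronic energy at ωB97M-V/def2-TZVP on geometries from B3LYP-D3(BJ)/def2-SVP in the gas phase, and a barrier is counted from the separated molecules. The calculation arrives at a barrier of 14.2 kcal/mol in electronic energy above the separated molecules at ωB97M-V/def2-TZVP//B3LYP-D3(BJ)/def2-SVP in the gas phase. The blind forecast of 17.0 kcal/mol for the barrier in electronic energy above the separated molecules at ωB97M-V/def2-TZVP//B3LYP-D3(BJ)/def2-SVP in the gas phase lies 2.8 kcal/mol over the calculated value.

Now walk through the kinds of energy. With zero-point energy you have a barrier of 15.0 kcal/mol in electronic energy with zero-point energy above the separated molecules at ωB97M-V/def2-TZVP//B3LYP-D3(BJ)/def2-SVP in the gas phase. Enthalpy comes to a barrier of 14.5 kcal/mol in enthalpy above the separated molecules at ωB97M-V/def2-TZVP//B3LYP-D3(BJ)/def2-SVP in the gas phase. The free energy of activation is the gap in free energy between the saddle point and its starting point, the quantity that governs the rate. What do you find for it? The harmonic treatment yields a barrier of 29.3 kcal/mol in free energy (harmonic, 1 atm) above the separated molecules at ωB97M-V/def2-TZVP//B3LYP-D3(BJ)/def2-SVP in the gas phase. Its other standard state yields a barrier of 27.4 kcal/mol in free energy (harmonic, 1 M) above the separated molecules at ωB97M-V/def2-TZVP//B3LYP-D3(BJ)/def2-SVP in the gas phase. Treat the low modes differently and you reach a barrier of 29.9 kcal/mol in free energy (low modes after Grimme, 1 atm) above the separated molecules at ωB97M-V/def2-TZVP//B3LYP-D3(BJ)/def2-SVP in the gas phase. The same treatment in the other standard state brings you to a barrier of 28.1 kcal/mol in free energy (low modes after Grimme, 1 M) above the separated molecules at ωB97M-V/def2-TZVP//B3LYP-D3(BJ)/def2-SVP in the gas phase.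

Where else can you start the count? The two partners can sit together in a complex, and that minimum is a starting point of its own. Counted from there, you find a barrier of 20.5 kcal/mol in electronic energy above the complex of the two partners at ωB97M-V/def2-TZVP//B3LYP-D3(BJ)/def2-SVP in the gas phase. The free-energy counterpart comes to a barrier of 22.2 kcal/mol in free energy (low modes after Grimme, 1 M) above the complex of the two partners at ωB97M-V/def2-TZVP//B3LYP-D3(BJ)/def2-SVP in the gas phase.

Where does the step lead? The path closes with a reaction energy of -47.7 kcal/mol in electronic energy between the minima at the two ends of the path at ωB97M-V/def2-TZVP//B3LYP-D3(BJ)/def2-SVP in the gas phase. The geometry method gives a reaction energy of -53.4 kcal/mol in electronic energy between the minima at the two ends of the path at B3LYP-D3(BJ)/def2-SVP in the gas phase. The two sides stand at a reaction energy of -54.5 kcal/mol in electronic energy between the separate, relaxed molecules of the two sides at ωB97M-V/def2-TZVP//B3LYP-D3(BJ)/def2-SVP in the gas phase. The blind forecast of -40.0 kcal/mol for the reaction energy in electronic energy between the separate, relaxed molecules of the two sides at ωB97M-V/def2-TZVP//B3LYP-D3(BJ)/def2-SVP in the gas phase lies 14.5 kcal/mol over the calculated value.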